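Two bonds have to break in `c1ccc(-[n:4]2[n:3][n:2][c:8](-c3cccnc3)[n:7]2)cc1>>c1ccc([N-:4][N+:7]#[C:8]c2cccnc2)cc1.[N:3]#[N:2]`: C8-N2 and N4-N3. No bond has to be made. The reactant holds a five-membered ring of four nitrogens and one carbon. The phenyl group stands on N4 and the pyridine ring on C8. With C8-N2 and N4-N3 gone, N3 and N2 leave as dinitrogen, joined by a triple bond. N4, N7 and C8 stay behind as an open chain, with a negative formal charge on N4, a positive one on N7, and a triple bond between N7 and C8.

As drawn, from left to right, this step is a loss of dinitrogen from a 2,5-disubstituted tetrazole to a nitrile imine.

The saddle point and the minima on both sides were optimised at B3LYP-D3(BJ)/def2-SVP, in gas phase. Every other level named in this text is a single point on those structures. Two questions are open. How high is the barrier at the level of the geometry? And how far does that number differ from one level to the next?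

The first question comes first. For the energies that start here, barriers are counted from the reactant at its lowest located minimum; unless something else is named they are given in electronic energy, in the gas phase, at B3LYP-D3(BJ)/def2-SVP. The calculation gives a 38.7 kcal/mol barrier in electronic energy above the reactant at its lowest located minimum at B3LYP-D3(BJ)/def2-SVP in the gas phase.

What separates the two sides of the step? Between them lies a reaction energy of 21.9 kcal/mol in electronic energy between the separate, relaxed molecules of the two sides at B3LYP-D3(BJ)/def2-SVP in the gas phase.

Now the basis set changes. What does B3LYP-D3(BJ)/6-31G(d) give on these structures? This single point yields a 38.3 kcal/mol barrier in electronic energy above the reactant at its lowest located minimum at B3LYP-D3(BJ)/6-31G(d)//B3LYP-D3(BJ)/def2-SVP in the gas phase. For the two sides it has a reaction energy of 23.8 kcal/mol in electronic energy between the separate, relaxed molecules of the two sides at B3LYP-D3(BJ)/6-31G(d)//B3LYP-D3(BJ)/def2-SVP in the gas phase. In electronic energy in the gas phase, the change from B3LYP-D3(BJ)/def2-SVP to B3LYP-D3(BJ)/6-31G(d)//B3LYP-D3(BJ)/def2-SVP moves the barrier, counted from the reactant at its lowest located minimum, by 0.3 kcal/mol, which counts as about the same.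

Keeping that basis set, what does B3LYP/6-31G(d) give? Here the saddle point comes out with a 38.3 kcal/mol barrier in electronic energy above the reactant at its lowest located minimum at B3LYP/6-31G(d)//B3LYP-D3(BJ)/def2-SVP in the gas phase. The two sides of the step stand apart by a reaction energy of 19.5 kcal/mol in electronic energy between the separate, relaxed molecules of the two sides at B3LYP/6-31G(d)//B3LYP-D3(BJ)/def2-SVP in the gas phase. In electronic energy in the gas phase, the change from B3LYP-D3(BJ)/def2-SVP to B3LYP/6-31G(d)//B3LYP-D3(BJ)/def2-SVP moves the barrier, counted from the reactant at its lowest located minimum, by 0.4 kcal/mol, which counts as about the same.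

Two levels remain, each with a functional and a basis set of its own. What does M06-2X/6-311+G(d,p) make of the same saddle point? Its single point yields a 45.7 kcal/mol barrier in electronic energy above the reactant at its lowest located minimum at M06-2X/6-311+G(d,p)//B3LYP-D3(BJ)/def2-SVP in the gas phase. On the two sides of the step it has a reaction energy of 20.5 kcal/mol in electronic energy between the separate, relaxed molecules of the two sides at M06-2X/6-311+G(d,p)//B3LYP-D3(BJ)/def2-SVP in the gas phase. In electronic energy in the gas phase, the change from B3LYP-D3(BJ)/def2-SVP to M06-2X/6-311+G(d,p)//B3LYP-D3(BJ)/def2-SVP raises the barrier, counted from the reactant at its lowest located minimum, by 7.0 kcal/mol.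

And ωB97M-V/def2-TZVP, on those same structures? The single point there comes to a 47.9 kcal/mol barrier in electronic energy above the reactant at its lowest located minimum at ωB97M-V/def2-TZVP//B3LYP-D3(BJ)/def2-SVP in the gas phase. For the two sides it has a reaction energy of 24.2 kcal/mol in electronic energy between the separate, relaxed molecules of the two sides at ωB97M-V/def2-TZVP//B3LYP-D3(BJ)/def2-SVP in the gas phase. In electronic energy in the gas phase, the change from B3LYP-D3(BJ)/def2-SVP to ωB97M-V/def2-TZVP//B3LYP-D3(BJ)/def2-SVP raises the barrier, counted from the reactant at its lowest located minimum, by 9.3 kcal/mol.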